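In `COC(=O)[C:5]#[N+:3][O-:7].CC(=O)[N:2]=[C:1]=O>>COC(=O)[c:5]1[n:3][o:7][n:2](C(C)=O)[c:1]1=O` two bonds have to be made: C5-C1, from the carbon of the nitrile oxide to the central carbon of the isocyanate group, and O7-N2, from the oxygen of the nitrile oxide to the nitrogen of the isocyanate group. Nothing has to be broken outright: C5-N3, N3-O7 and C1-N2 all stay in place as links of the new ring. C5 keeps the ester group, N2 keeps the acetyl group, and C1 keeps its oxygen as a carbonyl group. The product `COC(=O)c1non(C(C)=O)c1=O` holds a five-membered ring.

The step drawn here, read from left to right, is a 1,3-dipolar cycloaddition of a nitrile oxide to an isocyanate. This way round at the carbon-nitrogen double bond is one of several ways in which these two partners could add: at either double bond of the isocyanate group, and either way round at each; calculation alone does not settle which way such partners take in an experiment.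

At the saddle point of this path the reacting atoms form a ring of five atoms. How high does that saddle point stand, and what does the word barrier mean for it? Two matters stay open: from which zero the height is counted, and at which level. What follows is electronic energy at ωB97M-V/def2-TZVP on geometries from B3LYP-D3(BJ)/def2-SVP in the gas phase, with each barrier counted from the separated molecules, wherever nothing else is named. On that footing the calculation finds a barrier of 41.9 kcal/mol at ωB97M-V/def2-TZVP//B3LYP-D3(BJ)/def2-SVP in the gas phase, in electronic energy, above the separated molecules.

From where else can the count begin? The two molecules can also lie side by side in a complex, the minimum at the reactant end of the path, and that minimum is a starting point of its own. The same saddle point then carries a barrier of 46.1 kcal/mol at ωB97M-V/def2-TZVP//B3LYP-D3(BJ)/def2-SVP in the gas phase, in electronic energy, above the complex of the two partners. How far apart do the two zeros lie on the level of the geometries? Counted from the complex of the two partners the barrier in electronic energy at B3LYP-D3(BJ)/def2-SVP in the gas phase is 6.7 kcal/mol higher than counted from the separated molecules. The depth of the complex is no sharp number here: in a double-zeta basis close partners borrow each other's basis functions, and that lowers both the complex and the transition state by a few kcal/mol against the separated molecules.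

What becomes of the number when only the level changes? The structures stay as they are, and the energy is evaluated anew each time. Level after level on the same structures (the saddle point and the minima on both sides, from B3LYP-D3(BJ)/def2-SVP), the barrier in electronic energy above the separated molecules in the gas phase reads 32.8 kcal/mol at B3LYP-D3(BJ)/def2-SVP, 32.7 kcal/mol at PBE0-D3(BJ)/def2-SVP, 35.9 kcal/mol at PBE0-D3(BJ)/def2-TZVP and 41.9 kcal/mol at ωB97M-V/def2-TZVP. Now the neighbouring levels, one change at a time. For the first change, in electronic energy in the gas phase, the change from B3LYP-D3(BJ)/def2-SVP to PBE0-D3(BJ)/def2-SVP//B3LYP-D3(BJ)/def2-SVP moves the barrier, counted from the separated molecules, by 0.1 kcal/mol: the two values count as about the same. For the second, in electronic energy in the gas phase, the change from B3LYP-D3(BJ)/def2-SVP to PBE0-D3(BJ)/def2-TZVP//B3LYP-D3(BJ)/def2-SVP raises the barrier, counted from the separated molecules, by 3.1 kcal/mol.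

Where does the step lead? The ring is closed, and the product end of the path can be set against the reactant end. The step has a 5.2 kcal/mol reaction energy at B3LYP-D3(BJ)/def2-SVP in the gas phase, in electronic energy, between the minima at the two ends of the path. The step also has a -1.5 kcal/mol reaction energy at ωB97M-V/def2-TZVP//B3LYP-D3(BJ)/def2-SVP in the gas phase, in electronic energy, between the minima at the two ends of the path.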